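The carbons whose bonds change carry their atom labels in the reaction as drawn: `CC(C)(C)[C:2]1=[CH:6][CH2:9]C[CH2:5]1>>CC(C)(C)[C:2]1=[CH:5]C[CH:9]=[CH:6]1.[H][H]`. The step drawn here, read from left to right, is a loss of dihydrogen from a five-membered ring (a 1,4-elimination across the ring). The reactant, `CC(C)(C)[C:2]1=[CH:6][CH2:9]C[CH2:5]1`, is a cyclopentene with a tert-butyl group on one carbon of its double bond. Its ring consists of C2, C6, C9, C5 and one unlabelled methylene carbon, which links C9 to C5 and appears in none of the bond changes. C2 carries the tert-butyl group and no hydrogen; it is doubly bonded to C6 and singly bonded to C5. C6 bears one hydrogen and is singly bonded to C9. C9 is a methylene carbon that bears H9 and one further hydrogen, and C5 is a methylene carbon that bears H5 and one further hydrogen. Each of H9 and H5 therefore stands on a ring carbon next to the unlabelled methylene carbon, and each of these two carbons is also an allylic position: C9 is attached to C6, and C5 is attached to C2. Three bonds concern the hydrogens. The bond H9-C9 breaks. The bond C5-H5 breaks. H9-H5 forms between two atoms that begin on different carbons of the ring. Three other bonds belong to the carbon frame of the ring. C6-C2 drops to a single bond. C9-C6 rises to a double bond. C2-C5 rises to a double bond. The organic product, `CC(C)(C)[C:2]1=[CH:5]C[CH:9]=[CH:6]1`, is a cyclopentadiene in which C5 and C9 each now bear one hydrogen and C2 carries the tert-butyl group on an inner carbon of the diene; the unlabelled methylene carbon is the one ring atom outside the diene. The second product is `[H][H]`. Both barriers count from the reactant at its lowest located minimum, at B3LYP-D3(BJ)/def2-SVP in the gas phase, with geometries and harmonic frequencies of that level; in this class one molecule passes through the saddle point. Vibrations keep half a quantum each even at absolute zero: the zero-point energy; its change on the way to the saddle point goes into the barrier. A correction of -5.1 kcal/mol leads from 61.0 kcal/mol in electronic energy to 55.9 kcal/mol with zero-point energy. In the 159 reactions counted for this class the median correction is -4.6 kcal/mol, four in five from -5.1 kcal/mol to -4.5 kcal/mol. Among these reactions a correction of -4.6 kcal/mol brought the electronic barrier to the one with zero-point energy, within a margin of 0.5 kcal/mol, in at least four cases in five. What the median correction gives here, 56.4 kcal/mol, misses the computed 55.9 kcal/mol by 0.5 kcal/mol: inside the margin.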